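The bonds that have to be made and broken lie between the labelled atoms of `C[C:3]1=[CH:8]C[CH:6]=[CH:2]1.N#C[C:1]#[CH:9]>>C[C:3]1=[CH:2][C@@H:6]2C[C@H:8]1[C:1](C#N)=[CH:9]2`. As drawn, from left to right, this step is a Diels-Alder reaction with an alkyne as the dienophile. On the left, `C[C:3]1=[CH:8]C[CH:6]=[CH:2]1` is a methylcyclopentadiene, a five-membered carbon ring with double bonds C8-C3 and C2-C6, a single bond C3-C2 between them, and a methylene carbon linking C8 to C6. The methyl group stands on C3, an inner carbon of the diene, while the diene ends C8 and C6 carry one hydrogen each. Its partner `[CH:9]#[C:1]C#N` is cyanoacetylene, whose triple bond C1-C9 has the cyano group on C1 and a hydrogen on C9. Two new bonds appear on the product side, C8-C1 and C6-C9. C8-C3 drops to a single bond, C2-C6 drops to a single bond, C3-C2 rises to a double bond, and C1-C9 drops to a double bond. The product `C[C:3]1=[CH:2][C@H:6]2[CH:9]=[C:1](C#N)[C@@H:8]1C2` is bicyclic, with C8 and C6 as bridgeheads, linked by the methylene carbon, by the pair C3 and C2, and by the pair C1 and C9. C8 is bonded to both substituted alkene carbons, C3 and C1, whereas C6 is bonded to C2 and C9, each bearing a hydrogen. Each reaction energy is taken between the separate, relaxed molecules of the two sides; the comparison is of electronic energies in the gas phase; both levels are run on one set of geometries, from B3LYP-D3(BJ)/def2-SVP. For this step the calculation gives a reaction energy of -33.0 kcal/mol at B3LYP/def2-SVP and of -40.0 kcal/mol at B3LYP-D3(BJ)/def2-SVP: a shift of -7.0 kcal/mol. For this class (121 counted steps), shifts run from -10.8 kcal/mol to -6.9 kcal/mol in eight cases of ten, with a median of -8.6 kcal/mol; this step is among those counted and lies inside that span. On a further step of the class, take 8.6 kcal/mol off the value at B3LYP/def2-SVP, and the result estimates its reaction energy at B3LYP-D3(BJ)/def2-SVP; the margin is 2.2 kcal/mol (how far the span above reaches from its median); that margin is on the change of level alone. This step by the rule: -33.0 kcal/mol less 8.6 kcal/mol comes to -41.6 kcal/mol; the value computed at B3LYP-D3(BJ)/def2-SVP is -40.0 kcal/mol, 1.6 kcal/mol away, inside the margin.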